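`FC(F)(F)[C:8]#[N+:9][O-:1].N#CC[N:4]=[CH2:5]>>N#CC[N:4]1[C:8](C(F)(F)F)=[N:9][O:1][CH2:5]1`

`[CH:8]#[N+:9][O-:1].N#CC[N:4]=[CH2:5]>>N#CC[N:4]1[CH:8]=[N:9][O:1][CH2:5]1`

As drawn, from left to right, either reaction is a 1,3-dipolar cycloaddition of a nitrile oxide to an imine.

One change separates the two: on C8 of the nitrile oxide, the trifluoromethyl member carries a trifluoromethyl group and the hydrogen member carries a hydrogen. Everything else is shared. The nitrile oxide is a three-atom unit: C8 triply bonded to N9, N9 with a formal plus charge, and O1 with a formal minus charge. The imine partner is the same molecule in both reactions. It has a methylene end, C5, double-bonded to N4, and N4 carries a cyanomethyl group whose cyano group stays untouched. Note for later: two bonds form in each reaction. C8-N4 joins the nitrile oxide carbon to the imine nitrogen, and O1-C5 joins the oxygen to the methylene carbon. No bond breaks as drawn. N4-C5 drops to a single bond, and C8-N9 is drawn triple on the left and double on the right. The varied group stands directly on C8, a reacting atom and one end of the C8-N4 bond. Each product is a neutral five-membered ring running N4, C8, N9, O1, C5, with a double bond between C8 and N9, the cyanomethyl group on N4 and the varied group still on C8.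

At 1.0 kcal/mol or less a gap counts as too close to call; the zero of both barriers is the separated molecules; the kind of energy and the level stay the same throughout: electronic energy, at B3LYP-D3(BJ)/def2-SVP; both media use one set of geometries, optimised in the gas phase.

The trifluoromethyl member's barrier stands at 6.5 kcal/mol and the hydrogen member's at 8.4 kcal/mol in the gas phase; between the two lies a gap of 1.9 kcal/mol, the trifluoromethyl member being the lower.

In a conductor-like polarizable continuum model of toluene one finds a barrier of 6.7 kcal/mol for the trifluoromethyl member and of 9.8 kcal/mol for the hydrogen member, a gap of 3.1 kcal/mol with the trifluoromethyl member as the lower.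

With the change of medium the trifluoromethyl member's barrier moves by +0.2 kcal/mol and the hydrogen member's by +1.4 kcal/mol; the gap, the hydrogen member's barrier less the trifluoromethyl member's, goes from +1.9 kcal/mol to +3.1 kcal/mol: a move of 1.2 kcal/mol.

Across 69 counted pairs of 60 reactions in this class, a single barrier moves by a median of 1.3 kcal/mol, the gap of a pair by a median of 0.2 kcal/mol, signs left aside; eight of ten gaps stay within 0.9 kcal/mol; counted over the 58 pairs whose gap is called in the gas phase: the same order in the conductor-like model of toluene in 54, the other order in none, too close to call in 4; this pair is one of those counted.

For a further pair of this class, the estimate of the gap in the conductor-like model of toluene is the gap in the gas phase, to within 0.9 kcal/mol in eight cases of ten; against a gap's 0.2 kcal/mol, a barrier's own median move is 1.3 kcal/mol: twice as much or more; what is counted is what the change of medium does to a pair's gap, not the error of the continuum model.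

For this pair the gap's move is 1.2 kcal/mol: beyond the 0.9 kcal/mol that covers eight cases of ten; the order of the two holds, with the trifluoromethyl member the lower in the gas phase as in the conductor-like model of toluene.

How often such an estimate holds was counted on some computed cases of the class; for further cases it may hold less often.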